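I start with what hangs on the reacting atoms. The reaction as drawn is `C/[N+:3]([CH2-:5])=[CH:2]/[C:7](C)=O.CNC(=O)[CH:6]=[CH2:8]>>CNC(=O)[C@H:6]1[C@@H:2]([C:7](C)=O)[N:3](C)[CH2:5][CH2:8]1`. One partner, `[CH2-:5]/[N+:3](C)=[CH:2]\[C:7](C)=O`, has N3 in the middle, with a methyl group on it, the formal plus charge, and a carbon on each side. C5 is a bare methylene end and carries the formal minus charge. C2 is tied to N3 by the double bond, holds one hydrogen and carries the acetyl group through its carbonyl carbon C7. The other partner, `[CH2:8]=[CH:6]C(=O)NC`, is an alkene with two unlike ends. C6 carries the methylcarbamoyl group, and C8 is a bare methylene end. So each partner has one end with a carbonyl group next to it and one end with only hydrogens on it. As drawn, from left to right, this step is a 1,3-dipolar cycloaddition of an azomethine ylide to an alkene.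

Two bonds form, C2-C6 and C5-C8. C6-C8 drops to a single bond, and so does C2-N3. The product, `CNC(=O)[C@@H]1CCN(C)[C@@H]1C(C)=O`, is a five-membered ring holding one nitrogen, with the acetyl and methylcarbamoyl groups on neighbouring ring carbons. The transition state followed here is the exo one.

The drawing leaves two things open: where the top of the path lies, and how the two new bonds divide the work. For the numbers from here on, the setting, unless another is named: electronic energy, B3LYP-D3(BJ)/def2-SVP, the gas phase, with a barrier measured from the complex of the two partners. By bond order is meant the Wiberg bond order in the IAO basis, by charge the IAO charge.

The atoms to watch are C2 and C6, then C5 and C8. In the calculation, 4% of the way along the stretch of the path in which the bonds change, the electronic energy at B3LYP-D3(BJ)/def2-SVP in the gas phase lies 1.8 kcal/mol above the complex of the two partners; C2-C6 measures 2.88 Å (bond order 0.06), C5-C8 measures 2.63 Å (0.11).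

Where does the transition state lie on the way? The transition state comes at 31% of the stretch of the path in which the bonds change. How high is it? The calculation gives a barrier of 4.7 kcal/mol at B3LYP-D3(BJ)/def2-SVP in the gas phase, in electronic energy, above the complex of the two partners. Beside that stands a barrier of 7.9 kcal/mol at ωB97M-V/def2-TZVP//B3LYP-D3(BJ)/def2-SVP in the gas phase, in electronic energy, above the complex of the two partners. How far have the two forming bonds come at that point? At the transition state the two forming bonds stand, on average, at 26% of their change in bond order; under 40% counts as early and over 60% as late, so it is early; the per cent of the stretch measures something else, the place on the way.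

Do C2-C6 and C5-C8 change together, or one after the other? Along the path C5-C8 changes before C2-C6. C5-C8 reaches half of its change at 38% of the stretch of the path in which the bonds change, and C2-C6 reaches half of its change at 67% of that stretch. The path has a single stage.

Now look again at C2 and C6, and at C5 and C8. 51% of the way along the stretch of the path in which the bonds change, the electronic energy at B3LYP-D3(BJ)/def2-SVP in the gas phase lies 1.0 kcal/mol below the complex of the two partners; C2-C6 measures 2.51 Å (bond order 0.34), C5-C8 measures 1.85 Å (0.74). From the point at 51% of that stretch the energy has 34.3 kcal/mol yet to fall to the minimum at the product end of the path. The step has a reaction energy of -35.3 kcal/mol at B3LYP-D3(BJ)/def2-SVP in the gas phase, in electronic energy, between the minima at the two ends of the path. For steps of this kind the more reliable ωB97M-V/def2-TZVP puts the reaction energy about 9 kcal/mol lower than B3LYP-D3(BJ)/def2-SVP does, which would make it about -44 kcal/mol for this step.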